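Nothing goes on trust here, the drawings included. Look at them atom by atom: `N[CH:9]1C[CH:10]1[NH2:5].[NH:11]=[CH2:4]>>[H]/[N:5]=[CH:10]/C[CH:9](N)[CH2:4][NH2:11]` is the first reaction, and `C/[CH:2]=[CH:14]\C.N[O:6][CH:8]=O>>C[C@H:2]([CH:8]=O)[C@@H:14](C)[O:6]N` is the second reaction. When a cyclopropane diamine opens its ring onto an imine, and a cis butene inserts into the carbon-oxygen bond of a formyl compound, which of the two has the higher barrier, in electronic energy and in free energy, and does the gap between them stay put?

Begin with the first reaction and read its left side slowly. The ring molecule is a cyclopropane, three carbons in all: C9, C10 and an unlabelled methylene carbon. C9 carries an unlabelled amino group. C10 carries the amino group whose nitrogen is N5, and H5 is one of the hydrogens on N5. The other molecule is methanimine, with C4 doubly bonded to N11.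

Now check the right side. The ring is gone, and an open chain stands in its place. Walk along it from one end: N5 is doubly bonded to C10, C10 is joined to the old ring methylene, and that methylene is joined to C9. C9 keeps its amino group, and the chain runs on through C4 to N11, which now carries the former H5.

The drawing can be audited bond by bond. C9-C4 forms, and N11-H5 forms. C9-C10 breaks, and N5-H5 breaks. C10-N5 rises to a double bond, and C4-N11 drops to a single bond. Trace the loop for yourself: C9, C10, N5, H5, N11, C4 and back to C9. At the transition state these reacting atoms form a ring of six atoms, and the hydrogen H5 is one of the six. What stands at the end that was absent at the start is an imine at one end of a chain and a primary amine at the other, with the unlabelled amino group untouched in between.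

The second reaction gets the same audit. Its alkene is a butene with C2 and C14 doubly bonded in the middle, a methyl group on each of those carbons, and the two methyl groups drawn cis. Its other molecule has a central oxygen, O6, with an amino group on one side and a formyl group on the other. The carbon of that formyl group is C8.

On the right side, C2 carries a methyl group and the formyl group, while C14 carries a methyl group and the aminooxy group through O6. C2-C8 forms, and C14-O6 forms. C8-O6 breaks, and C14-C2 drops to a single bond. That makes two bonds formed and one broken, and the count is worth doing by hand. At the transition state the reacting atoms C2, C8, O6 and C14 form a ring of four atoms. The formyl group and the aminooxy group both survive intact, each now on its own carbon of a saturated chain, and the drawing gives C2 and C14 a defined configuration.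

Lay the two drawings side by side. In each, one new carbon-carbon bond appears and a double bond between heavy atoms becomes a single bond. The first reaction starts with a ring and ends with none, and it has three nitrogens. The second reaction has no ring in any of its drawn molecules, and it has one nitrogen and two oxygens. In the first drawing a hydrogen moves from nitrogen to nitrogen, and in the second drawing every changing bond joins heavy atoms. In the calculation, in the first reaction a hydrogen is among the atoms whose bonds form or break, in the second reaction none is; both start from two molecules and end as one; the two are paired because their electronic barriers lie within 5.0 kcal/mol, their heavy atoms within three, they share no molecule and are not of one class. Recount the two rings of reacting atoms once more: six in the first reaction, four in the second. All barriers here stand at ωB97M-V/def2-TZVP on geometries from B3LYP-D3(BJ)/def2-SVP in the gas phase; each barrier is counted from the separated molecules. Temperature 298.15 K; zero-point and thermal terms from a frequency calculation at B3LYP-D3(BJ)/def2-SVP. For the first reaction, in kcal/mol: 46.2 in electronic energy, 45.8 with zero-point energy, 44.8 as an enthalpy, 57.2 as a free energy (harmonic, 1 atm), 55.5 as a free energy (low modes after Grimme, 1 M). The barrier of the second reaction, kind by kind, in kcal/mol: 49.1 (electronic energy), 49.9 (with zero-point energy), 48.8 (enthalpy), 62.8 (free energy, harmonic, 1 atm), 61.1 (free energy, low modes after Grimme, 1 M). Moving the standard state from 1 atm to 1 M lowers both free-energy barriers by 1.9 kcal/mol at 298.15 K (RT ln 24.46): in each reaction two molecules become one saddle point. Apart from the standard state, the last step moves the first reaction's barrier by +0.2 and the second's by +0.2 kcal/mol: the low modes' treatment after Grimme. In electronic energy the second reaction's barrier is the higher by 2.9 kcal/mol, in free energy (low modes after Grimme, 1 M) by 5.6 kcal/mol: the gap has grown by 2.7 kcal/mol. Step by step, the first reaction's barrier less the second's changes by -1.2 with zero-point energy, by +0.1 on the way to enthalpy, by -1.6 on the way to free energy and by 0.0 kcal/mol in the last step; a plus raises the first reaction's barrier against the second's. No other step moves the gap as far as the step to free energy does; among pairs of this kind (a hydrogen at the changing bonds in one reaction alone; both from two molecules to one) chosen as this one is, computed alike, in which one step leads at all, it is that step in 42 of every 100. Going from enthalpy to free energy (harmonic, 1 atm) moves the second reaction's barrier by +14.0 and the first reaction's by +12.4 kcal/mol: the second reaction's step is the higher by 1.6 kcal/mol. The first reaction: translation +10.4, rotation +4.7, vibrations -2.7 kcal/mol: together the step of +12.4 kcal/mol from enthalpy to free energy (harmonic, 1 atm). The second reaction's step from enthalpy to free energy (harmonic, 1 atm), +14.0 kcal/mol, by its parts: +10.8 from translation, +5.5 from rotation, -2.3 kcal/mol from vibrations. The gap between the two steps comes from the motion of whole molecules (translation and rotation): 1.2 kcal/mol; in the vibrations the two steps differ by no more than 0.5 kcal/mol; in 82 of 100 pairs of this kind in which this step leads the larger of the two differences comes from the motion of whole molecules. As in 67 of 100 pairs of this kind, the reaction with a hydrogen among the atoms whose bonds form or break has the lower zero-point step; this share is counted over all pairs of the kind, and asks only which zero-point step is the lower.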